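`O=[C:5]=[CH:3]Cl.FC[CH:7]=[O:9]>>O=[C:5]1[C@@H:3](Cl)[C@H:7](CF)[O:9]1`

`O=[C:5]=[CH:3]F.FC[CH:7]=[O:9]>>O=[C:5]1[C@H:3](F)[C@@H:7](CF)[O:9]1`

One class holds both reactions shown: taken from left to right as drawn, either one is a [2+2] cycloaddition of a ketene with a carbonyl compound to a beta-lactone.

The chloro member carries chlorine on C3 where the fluoro member carries fluorine, and that halogen is the single change between the two reactions. On the left-hand side of each reaction stand two molecules: a halogenated ketene, with C3 doubly bonded to C5, and fluoroacetaldehyde, with C7 doubly bonded to O9. On the right-hand side stands one molecule, a beta-lactone whose four-membered ring runs through C3, C5, O9 and C7. The right-hand side has two bonds that the left-hand side lacks: C3-C7 and C5-O9 are new. The double bonds of the left-hand side are gone from the ring: C3-C5 drops to a single bond, and C7-O9 drops to a single bond. On both sides the halogen stands on C3, an atom whose bonds change: C3 is bonded to C5 in the ketene, and to C5 and C7 in the ring.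

A reaction energy is, for both members, the difference between the separate, relaxed molecules of the two sides, left-hand side subtracted from right-hand side; the reaction energies compared are electronic ones, for the gas phase; lower means further towards the negative; at 1.0 kcal/mol or less apart, two reaction energies are too close to call; the structures of reactants and products were optimised once, at B3LYP-D3(BJ)/def2-SVP, and both levels use them.

Taken at B3LYP-D3(BJ)/def2-SVP, the reaction energy is -39.9 kcal/mol in the chloro member's case and -46.5 kcal/mol in the fluoro member's, so that the fluoro member lies 6.6 kcal/mol lower.

For the reaction energy at B3LYP-D3(BJ)/def2-TZVP the calculation returns -33.5 kcal/mol for the chloro member and -40.1 kcal/mol for the fluoro member: the fluoro member is lower in reaction energy by 6.6 kcal/mol.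

The difference, the fluoro member's reaction energy less the chloro member's, is what a formal exchange would cost or give: the fluoro member's reaction forwards together with the chloro member's backwards.

The shifts from B3LYP-D3(BJ)/def2-SVP to B3LYP-D3(BJ)/def2-TZVP are +6.4 kcal/mol (the chloro member) and +6.4 kcal/mol (the fluoro member); the difference is -6.6 kcal/mol both times: unchanged to the tenth.

The count for this class covers 461 pairs built from 357 reactions: by size, reaction energies shift by 6.2 kcal/mol in the median and differences change by 0.4 kcal/mol; eight in ten differences change by no more than 1.1 kcal/mol; a lower member is named at B3LYP-D3(BJ)/def2-SVP in 393 pairs; at B3LYP-D3(BJ)/def2-TZVP that member stays lower in 382, gives way in none, and the call is too close in 11; this pair is part of that count.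

On a further pair from this class, take the difference at B3LYP-D3(BJ)/def2-TZVP to be its value at B3LYP-D3(BJ)/def2-SVP: within 1.1 kcal/mol of that value eight times out of ten; of the 393 ranked pairs the ranking survives in 382; the 0.4 kcal/mol of a difference compares with 6.2 kcal/mol for a reaction energy on its own: at least double; the 1.1 kcal/mol reflects how the differences scatter, not how accurate either level is.

The rule holds exactly here: the difference is the same to the tenth at both settings; and the fluoro member keeps the lower reaction energy from B3LYP-D3(BJ)/def2-SVP to B3LYP-D3(BJ)/def2-TZVP.

How often such an estimate holds was counted on some computed cases of the class; for further cases it may hold less often.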